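I begin with what the forecaster could see. It could see the structures, the bonds that change, the level and the medium. It could see no number from the calculation. So I start where it started, with the drawing: `C[N:1]=[N+:6]=[N-:8].CC(C)O[C:4]1=[CH:5]CCC1>>CC(C)O[C@@:4]12CCC[C@@H:5]1[N:1](C)[N:6]=[N:8]2`. The step drawn here, read from left to right, is a 1,3-dipolar cycloaddition of an azide to an alkene. Partner A is `C[N:1]=[N+:6]=[N-:8]`, which bears N1, N6 and N8, and partner B is `CC(C)O[C:4]1=[CH:5]CCC1`, which bears C4 and C5.

I read the atoms. N1 carries the methyl group and N8 is the terminal nitrogen. C4 carries the isopropoxy group. C4 and C5 are the double-bonded carbons of a five-membered ring. Two bonds form: N1-C5 and N8-C4.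

Now the forecaster's line of thought. The forecaster reasoned that the isopropoxy group would push density onto C5. It reasoned that C5 would act as the nucleophilic end of the alkene. It mistook N1 for the better electrophilic end of the azide, which is in fact the terminal nitrogen N8. The forecaster expected N1-C5 to be the shorter forming bond at the transition state. The forecaster expected N8-C4 to stay clearly longer. It reasoned that C4 would carry incipient positive charge.

Then the cost. The forecaster reasoned that the alkoxy group should lower the barrier. It expected the bending of the azide to work against that. The forecaster judged the two effects against each other and settled on one figure above the complex.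

Then the position on the path. The forecaster pictured both forming bonds still long and the azide only partly bent. The forecaster assumed that substantial charge transfer would already be under way. The forecaster concluded that the transition state would be central.

That is all on the forecast side. I move to the saddle point itself. The calculation locates it with a single imaginary frequency of 387i cm-1. The path runs in one stage.

I take the bond to the methyl-bearing nitrogen. The optimised structure has an N1-C5 distance of 2.17 Å at the transition state. The forecast of 2.12 Å for N1-C5 is 0.05 Å shorter than the calculated value and counts as a hit.

On to the bond at the oxygen-bearing carbon. The same structure has an N8-C4 distance of 2.22 Å. The forecast of 2.45 Å for N8-C4 is 0.23 Å longer than the calculated value. For scale, the path ends with an N1-C5 distance of 1.46 Å at the product end of the path and an N8-C4 distance of 1.49 Å.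

Now the climb. I need one convention in place before any energy: the level is PBE0-D3(BJ)/def2-TZVP//B3LYP-D3(BJ)/def2-SVP in the gas phase, the energies are given in electronic energy and a barrier is counted from the complex of the two partners, unless something else is named. In the calculation, on the geometries optimised at B3LYP-D3(BJ)/def2-SVP, the saddle point's and those of the minima on both sides, the barrier in electronic energy above the complex of the two partners in the gas phase comes to 22.0 kcal/mol at B3LYP-D3(BJ)/def2-SVP, 23.9 kcal/mol at B3LYP-D3(BJ)/def2-TZVP, 26.5 kcal/mol at ωB97X-D/6-311+G(d,p), 26.2 kcal/mol at ωB97X-D/def2-SVP and 23.3 kcal/mol at PBE0-D3(BJ)/def2-TZVP. The blind forecast of 19.5 kcal/mol for the barrier in electronic energy above the complex of the two partners at PBE0-D3(BJ)/def2-TZVP//B3LYP-D3(BJ)/def2-SVP in the gas phase lies 3.8 kcal/mol under the calculated value. The step as a whole carries a reaction energy that comes to -28.7 kcal/mol in electronic energy between the minima at the two ends of the path at PBE0-D3(BJ)/def2-TZVP//B3LYP-D3(BJ)/def2-SVP in the gas phase.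

Last question: how far has the system come at the saddle point? I fix the terms here: charges are IAO charges and bond orders are Wiberg bond orders in the IAO basis, at B3LYP-D3(BJ)/def2-SVP. The forming bonds stand as N1-C5 with a bond order of 0.31 at the transition state and N8-C4 with a bond order of 0.30. The azide keeps N1-N6 with a bond order of 1.43 and N6-N8 with a bond order of 2.06. The ring carbons keep C5-C4 with a bond order of 1.44. Between the partners, partner A has taken up 0.12 e of charge at the transition state. Along the path N1-C5 and N8-C4 change together. I put the progress into one figure: the two forming bonds have made 32% of their change in bond order on average at the transition state. The blind forecast that the transition state would be central does not hold: this is an early transition state.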